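`CC(C)O[C:5](=[CH2:2])[CH2:4][N+:7](C)(C)[O-:3]`

What happens at the bonds C2-O3 and C4-N7 in `CC(C)O[C:5](=[CH2:2])[CH2:4][N+:7](C)(C)[O-:3]>>CC(C)O[C:5]([CH2:2][O:3][N:7](C)C)=[CH2:4]`, and what does each side of this step consist of?

The step drawn here, read from left to right, is a [2,3]-Meisenheimer rearrangement of an allylic amine oxide.

C2-O3 forms and C4-N7 breaks, in the same step. The reactant `[CH2:2]=[C:5]([CH2:4][N+:7](C)(C)[O-:3])OC(C)C` is an overall neutral molecule with two formal charges: plus on the nitrogen N7 and minus on the oxygen O3. N7 holds O3, two methyl groups and the methylene carbon C4. C4 links N7 to C5, and C5 carries a double bond to the terminal methylene carbon C2. C5 also bears an isopropoxy group through its ether oxygen. The reacting atoms run in one chain, from O3 to N7 to C4 to C5 to C2, and the new bond joins the two ends of that chain. The product `[CH2:4]=[C:5]([CH2:2][O:3][N:7](C)C)OC(C)C` is a neutral molecule with formal charges on none of its atoms. O3 bridges C2 and N7, and N7 has lost its link to carbon C4. C5-C4 rises to a double bond, which makes C4 the terminal methylene carbon of the product. C2-C5 drops to a single bond, and C2 stands as a methylene carbon between C5 and O3.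

A single level serves throughout, B3LYP-D3(BJ)/def2-SVP in the gas phase, for geometries and harmonic frequencies too; throughout this class one molecule becomes another; a reaction energy here is the product side's energy less the reactant side's, taken between the reactant and the product, each at its lowest located minimum. A correction of -0.9 kcal/mol leads from this step's reaction energy of -15.2 kcal/mol in electronic energy to -16.1 kcal/mol with zero-point energy. Zero-point energy is what vibrations hold even at absolute zero, and the correction is its change from the reactant side to the product side; the number of molecules stays the same, so no free motion is traded for vibration: the correction comes from vibrations that have grown stiffer or softer. Over all 17,607 computed steps in which one molecule becomes another, whatever their class, none larger than 26 non-hydrogen atoms, the median correction is 0.0 kcal/mol, four in five from -0.9 kcal/mol to +1.9 kcal/mol; for a step whose class is not counted, that gives the rule by the count of molecules: the electronic reaction energy as it stands, margin 1.9 kcal/mol. The 91 steps counted for this class have their median correction at -0.6 kcal/mol, and four in five of the corrections lie between -1.0 kcal/mol and -0.1 kcal/mol; this step lies inside that range. The class's rule gives a further step's reaction energy with zero-point energy as its electronic reaction energy less 0.6 kcal/mol, and its margin is 0.5 kcal/mol (how far that range reaches from its median: at least four in five of the counted steps stay within that margin); it is the correction's spread that the margin measures: how accurate the reaction energy is at this level is another matter; a class whose margin is over half of its median (0.5 kcal/mol on 0.6 kcal/mol) settles the correction's sign in four cases of five and leaves its size between -1.0 kcal/mol and -0.1 kcal/mol: the sign carries over, the amount does not. Worked on this step, the rule by the count of molecules keeps -15.2 kcal/mol; the calculation has -16.1 kcal/mol; the two lie 0.9 kcal/mol apart, inside the count's margin of 1.9 kcal/mol. The class's rule on this step: -15.2 kcal/mol less 0.6 kcal/mol gives -15.8 kcal/mol, which lies 0.3 kcal/mol from the computed -16.1 kcal/mol, inside the class's margin of 0.5 kcal/mol; here the class's rule comes nearer.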